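On seeing `C=[CH:4][CH:6](N)[N:7]=[O:5]` beside `C=[CH:4]/[N+:7]([O-:5])=[CH:6]/N`, the forecaster pictured the vinyl carbon C4 sliding from C6 to the neighbouring nitroso nitrogen N7 in one motion. The drawn structures fix the bookkeeping. C6 carries the amino group, the vinyl group and the nitroso group. In the product C4 is attached to N7, the nitrogen bears a formal positive charge and O5 a formal negative one, and C6 is doubly bonded to N7. C4-N7 forms and C6-C4 breaks.

The forecaster reasoned that the electron pair of the breaking bond would swing over to the nitrogen while the pi pair of the nitroso group was pushed onto oxygen. It pictured a bridge of three atoms in which the migrating carbon would be partly bonded to both neighbours. The forecaster thought that the pi system of the vinyl group could spread the bridging electrons and should ease the migration. It reasoned that the amino lone pair would feed into the carbon that the vinyl group leaves. The forecaster argued that the nitroso group should take up the incoming pair with ease. Against these aids the forecaster assumed an intrinsic cost, since the old sigma bond would have to be weakened before the new one could repay it and, it mistakenly thought, the nitrogen would have to rehybridise, though N7 has the same hybridisation in reactant and product and it is C6 that changes. On the geometry, the forecaster expected the breaking bond to be stretched and the forming bond to be the longer of the two. The forecaster judged that the bridge would be close to symmetric, and its guess for the position of the transition state was central.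

The optimised saddle point is the place to begin, and there the reacting atoms C4, C6 and N7 form a ring of three atoms. The bond that must go starts as C6-C4 at 1.50 Å at the reactant end of the path and appears in the ring as C6-C4 at 1.83 Å at the transition state. The forecast of 1.85 Å for C6-C4 came out 0.02 Å too long, which counts as a hit. The other moving edge of the ring is C4-N7 at 1.72 Å, against C4-N7 at 1.42 Å at the product end of the path. For this contact, the blind forecast of 2.05 Å for C4-N7 at the transition state came out 0.33 Å too long.

Lengths alone do not tell how much bonding each edge holds, and for that purpose the bond orders are of Wiberg's kind, in the IAO basis and the charges are IAO charges, at B3LYP-D3(BJ)/def2-SVP. The calculation finds C4-N7 with a bond order of 0.57 at the transition state and C6-C4 with a bond order of 0.47. The two bonds that only change their order appear as C6-N7 with a bond order of 1.10 and N7-O5 with a bond order of 1.37. Expressed as progress, C4-N7 has covered 55% of the way to its product bond order, and C6-C4 has covered 54% of the way to its product bond order. The migration shows a synchronicity of 0.98 at the transition state, and along the path C4-N7 and C6-C4 change together. The path has a single stage. Concerning where the saddle point lies on the way from reactant to product: the blind forecast that the transition state would be central holds: the transition state is central.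

There remains the height of the climb. As a convention, what follows is electronic energy at ωB97M-V/def2-TZVP on geometries from B3LYP-D3(BJ)/def2-SVP in the gas phase wherever nothing else is named, with each barrier counted from the minimum at the reactant end of the path. The rearrangement to the nitrone has a reaction energy in electronic energy between the minima at the two ends of the path at ωB97M-V/def2-TZVP//B3LYP-D3(BJ)/def2-SVP in the gas phase that comes to -8.4 kcal/mol. Two other functionals on the same geometry yield a barrier of 32.5 kcal/mol in electronic energy above the minimum at the reactant end of the path at B3LYP-D3(BJ)/def2-SVP in the gas phase and a barrier of 34.0 kcal/mol in electronic energy above the minimum at the reactant end of the path at M06-2X/def2-TZVP//B3LYP-D3(BJ)/def2-SVP in the gas phase. The reference functional returns a barrier of 35.9 kcal/mol in electronic energy above the minimum at the reactant end of the path at ωB97M-V/def2-TZVP//B3LYP-D3(BJ)/def2-SVP in the gas phase. Set against that value, the blind forecast of 35.0 kcal/mol for the barrier in electronic energy above the minimum at the reactant end of the path at ωB97M-V/def2-TZVP//B3LYP-D3(BJ)/def2-SVP in the gas phase came out 0.9 kcal/mol too low, which counts as a hit.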